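The left side of `C[Si](C)(C)O[C:8]1=[C:9](C#N)[C@@H:1]2O[C@H:6]1[CH:5]=[CH:7]2>>C[Si](C)(C)O[C:8]#[C:9]C#N.o1[cH:1][cH:7][cH:5][cH:6]1` shows the groups around the reacting atoms. C8 carries a trimethylsilyloxy group, C9 carries a cyano group, and the two share a double bond. C9 is bonded to C1, and C8 is bonded to C6. C1 and C6 are joined by the oxygen bridge, and each also holds one carbon of the second double bond, C7 on C1 and C5 on C6. The right side has C1-C9 and C6-C8 broken: C1, C7, C5, C6 and the oxygen form a furan ring, and C8 and C9 end up as an alkyne with both groups still on.

As drawn, from left to right, this step is a retro-Diels-Alder loss of an alkyne from a 7-oxanorbornadiene to a furan.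

The forecaster reasoned that both bonds would break in one concerted event. From the structures one would expect the silyloxy donor and the cyano acceptor to polarize the breaking framework and help the step along. The forecaster reasoned that furan regaining its ring stabilization should make the climb easier than in an all-carbon analogue. The forecaster concluded that the step would be an easy one. For the reaction energy, the forecaster reasoned that two sigma bonds would be traded for two extra pi bonds plus the stabilization of furan. The forecaster judged that the forward addition would be only mildly favourable. The forecaster concluded that the reverse should be slightly uphill in electronic energy, with a small positive reaction energy.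

The level is ωB97M-V/def2-TZVP//B3LYP-D3(BJ)/def2-SVP in the gas phase and the energies are given in electronic energy, unless something else is named; a barrier is counted from the reactant at its lowest located minimum. The calculation gives a barrier of 45.0 kcal/mol in electronic energy above the reactant at its lowest located minimum at ωB97M-V/def2-TZVP//B3LYP-D3(BJ)/def2-SVP in the gas phase. The blind forecast of 27.0 kcal/mol for the barrier in electronic energy above the reactant at its lowest located minimum at ωB97M-V/def2-TZVP//B3LYP-D3(BJ)/def2-SVP in the gas phase was 18.0 kcal/mol too low.

The same saddle point can be quoted in other kinds of energy. The zero-point correction leaves a barrier of 42.5 kcal/mol in electronic energy with zero-point energy above the reactant at its lowest located minimum at ωB97M-V/def2-TZVP//B3LYP-D3(BJ)/def2-SVP in the gas phase. Enthalpy comes next, with a barrier of 43.3 kcal/mol in enthalpy above the reactant at its lowest located minimum at ωB97M-V/def2-TZVP//B3LYP-D3(BJ)/def2-SVP in the gas phase. The free energy brings a barrier of 40.9 kcal/mol in free energy (harmonic, 1 atm) above the reactant at its lowest located minimum at ωB97M-V/def2-TZVP//B3LYP-D3(BJ)/def2-SVP in the gas phase. Changing the standard state leaves a barrier of 40.9 kcal/mol in free energy (harmonic, 1 M) above the reactant at its lowest located minimum at ωB97M-V/def2-TZVP//B3LYP-D3(BJ)/def2-SVP in the gas phase.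

The treatment of low modes after Grimme places each vibration's entropy between that of a harmonic oscillator and that of a free rotor, the softer the vibration the closer to the rotor, while zero-point energy and enthalpy stay harmonic. That treatment gives a barrier of 41.6 kcal/mol in free energy (low modes after Grimme, 1 atm) above the reactant at its lowest located minimum at ωB97M-V/def2-TZVP//B3LYP-D3(BJ)/def2-SVP in the gas phase. With the standard state changed again, it gives a barrier of 41.6 kcal/mol in free energy (low modes after Grimme, 1 M) above the reactant at its lowest located minimum at ωB97M-V/def2-TZVP//B3LYP-D3(BJ)/def2-SVP in the gas phase.

The count can also begin somewhere else, and the path's own starting point has a barrier of 45.0 kcal/mol in electronic energy above the minimum at the reactant end of the path at ωB97M-V/def2-TZVP//B3LYP-D3(BJ)/def2-SVP in the gas phase.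

That leaves the question of where the step leads. The calculation finds a reaction energy in electronic energy between the separate, relaxed molecules of the two sides at ωB97M-V/def2-TZVP//B3LYP-D3(BJ)/def2-SVP in the gas phase that comes to 23.0 kcal/mol. The blind forecast of 4.0 kcal/mol for the reaction energy in electronic energy between the separate, relaxed molecules of the two sides at ωB97M-V/def2-TZVP//B3LYP-D3(BJ)/def2-SVP in the gas phase was 19.0 kcal/mol too low. The path shows a reaction energy in electronic energy between the minima at the two ends of the path at ωB97M-V/def2-TZVP//B3LYP-D3(BJ)/def2-SVP in the gas phase that comes to 18.5 kcal/mol. The geometry method gives a reaction energy in electronic energy between the minima at the two ends of the path at B3LYP-D3(BJ)/def2-SVP in the gas phase that comes to 12.4 kcal/mol.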